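`F[C:2]1=[CH:8][C@H:5]2O[C@@H:6]1[CH:3]=[CH:9]2`

I start with the drawing. I see a six-membered carbon ring with an oxygen bridge across it. The oxygen is bonded to C5 and C6. The double bonds are C2-C8 and C3-C9. One member carries fluorine on C2: `F[C:2]1=[CH:8][C@@H:5]2[CH:9]=[CH:3][C@H:6]1O2`. The other carries a 2-fluorophenyl group on that same carbon: `Fc1ccccc1[C:2]1=[CH:8][C@@H:5]2[CH:9]=[CH:3][C@H:6]1O2`. C8, next door, bears hydrogen in both members. C5-C8 and C6-C2 must break. The varied group therefore sits right on an atom that loses a bond. The fragments are furan, `c1ccoc1`, and an alkyne: `[CH:8]#[C:2]F` for the fluoro member, `[CH:8]#[C:2]c1ccccc1F` for the 2-fluorophenyl member. C2-C8 ends as a triple bond.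

What should the group do there? The forecaster reasoned that C2 would move towards a linear alkyne carbon along the path. It reasoned that a fluorine on a carbon of high s-character would be penalised. The forecaster thought the transition state would carry a good share of that penalty. A 2-fluorophenyl group should conjugate with the developing triple bond, and a carbon group should be comfortable on a linear carbon. The forecaster concluded that the 2-fluorophenyl member would have the lower barrier. The forecaster guessed a size for the gap as well.

Unless something else is named, an energy here is an electronic energy at ωB97M-V/def2-TZVP on geometries from B3LYP-D3(BJ)/def2-SVP in the gas phase, and a barrier is counted from the reactant at its lowest located minimum. The blind forecast that the 2-fluorophenyl member would have the lower barrier holds: the barrier in electronic energy above the reactant at its lowest located minimum at ωB97M-V/def2-TZVP//B3LYP-D3(BJ)/def2-SVP in the gas phase for the 2-fluorophenyl member, 41.5 kcal/mol, is lower than that for the fluoro member, 50.0 kcal/mol. As for the size, the blind forecast of 4.0 kcal/mol for the gap by which the 2-fluorophenyl member would lie below the other, both barriers taken in electronic energy above the reactant at its lowest located minimum at ωB97M-V/def2-TZVP//B3LYP-D3(BJ)/def2-SVP in the gas phase, came out 4.5 kcal/mol too small. In the calculation, the barrier in electronic energy above the reactant at its lowest located minimum at ωB97M-V/def2-TZVP//B3LYP-D3(BJ)/def2-SVP in the gas phase of the 2-fluorophenyl member lies 8.5 kcal/mol below that of the fluoro member. For a second view, the barrier in electronic energy above the reactant at its lowest located minimum at B3LYP-D3(BJ)/def2-SVP in the gas phase for the fluoro member, 43.5 kcal/mol, is higher than that for the 2-fluorophenyl member, 35.3 kcal/mol.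

Now I go to the two transition states. The group stands on C2. The bond to ask about next is C6-C2. C6-C2 at the transition state of the 2-fluorophenyl member, 2.35 Å, is longer than that bond at the transition state of the fluoro member, 2.00 Å. I want bond orders too. Bond orders are Wiberg bond orders in the IAO basis, at B3LYP-D3(BJ)/def2-SVP. The share of its change in bond order that C6-C2 has made at the transition state of the fluoro member, 55%, is smaller than that at the transition state of the 2-fluorophenyl member, 69%.

I turn to C5-C8. C5-C8 at the transition state of the 2-fluorophenyl member, 1.97 Å, is shorter than that bond at the transition state of the fluoro member, 2.42 Å. The share of its change in bond order that C5-C8 has made at the transition state of the fluoro member, 70%, is larger than that at the transition state of the 2-fluorophenyl member, 49%.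

I set the two bonds beside each other inside each member. C5-C8 is further along than C6-C2 at the transition state of the fluoro member. At the transition state of the 2-fluorophenyl member, C6-C2 is further along than C5-C8. Which place on the path does each saddle point take? The transition state of the fluoro member is late, and the transition state of the 2-fluorophenyl member is central.

Where does the step end? The reaction energy in electronic energy between the separate, relaxed molecules of the two sides at ωB97M-V/def2-TZVP//B3LYP-D3(BJ)/def2-SVP in the gas phase for the fluoro member, 26.9 kcal/mol, is higher than that for the 2-fluorophenyl member, 15.0 kcal/mol.

How does the C6-C2 distance at the transition state go with the barrier?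

In this pair the lower barrier in electronic energy above the reactant at its lowest located minimum at ωB97M-V/def2-TZVP//B3LYP-D3(BJ)/def2-SVP in the gas phase goes with the longer C6-C2 distance at the transition state.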